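Between the two sides of `CCOc1cccc([C:7]#[N+:4][S-:9])c1.C[CH:3]=[CH2:2]>>CCOc1cccc([C:7]2=[N:4][S:9][CH2:2][C@@H:3]2C)c1`, the bonds to be made are C7-C3 and S9-C2, and no bond is broken outright. The step drawn here, read from left to right, is a 1,3-dipolar cycloaddition of a nitrile sulfide to an alkene. The nitrile sulfide `CCOc1cccc([C:7]#[N+:4][S-:9])c1` brings the chain of C7, N4 and S9. As drawn, C7 is joined to N4 by a triple bond, N4 carries a formal positive charge, and S9, bonded to N4 alone, carries a formal negative charge. C7 has a benzene ring as its one substituent, and that ring holds an ethoxy group meta to the ring carbon that bears C7. The alkene `[CH2:2]=[CH:3]C` is propene: C3 carries the methyl group and one hydrogen, and C2 is the methylene end of the double bond. The two new bonds pair the ends of the chain with the ends of the alkene in one particular way, with C7 joined to the methyl-bearing C3 and S9 joined to the methylene carbon C2. C3-C2 drops to a single bond. C7-N4 is drawn as a triple bond on the left and as a double bond on the right. The benzene ring and its ethoxy group stand unchanged on both sides. The product `CCOc1cccc([C:7]2=[N:4][S:9][CH2:2][C@@H:3]2C)c1` is neutral as drawn, with a new five-membered ring made up of C7, N4, S9, C2 and C3. In that ring C7 keeps the aryl substituent, S9 is bonded to N4 and C2, C2 is a methylene group, and C3 is a stereocentre bearing the methyl group, drawn as one configuration. On geometries from B3LYP-D3(BJ)/def2-SVP throughout: electronic energies in the gas phase, with barriers from the separated molecules. Between M06-2X/def2-TZVP and ωB97M-V/def2-TZVP this step's barrier moves by -1.4 kcal/mol: from 13.2 kcal/mol to 11.8 kcal/mol. In its class, 453 steps computed alike, the same change comes to -1.4 kcal/mol in the median and to between -2.0 kcal/mol and -0.9 kcal/mol in eight of ten: this step lies inside that span. In eight of ten or more of these steps the class's median, added to the barrier at M06-2X/def2-TZVP, gave the barrier at ωB97M-V/def2-TZVP to within 0.6 kcal/mol: on a next step of the class computed alike allow for that much. On this step itself 13.2 kcal/mol with the median added gives 11.8 kcal/mol, 0.0 kcal/mol from the 11.8 kcal/mol at ωB97M-V/def2-TZVP: within that allowance.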